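Start with the chain of three nitrogens in `COC(=O)[N-:8]/[N+:1](C)=[N:6]/C`. N8 at one end bears the ester group and a formal negative charge. N1 in the middle bears a methyl group and a formal positive charge. N6 at the other end bears a methyl group and is joined to N1 by a double bond. The other molecule, `N#C[C:9](C#N)=[CH2:5]`, has one carbon-carbon double bond: C9 bears two cyano groups, and C5 is a bare methylene end.

Which atoms can meet? Each end of the chain must bond to one carbon of the double bond, and there are two ways to pair them. On path 1, `COC(=O)[N-:8]/[N+:1](C)=[N:6]/C.N#C[C:9](C#N)=[CH2:5]>>COC(=O)[N:8]1[N:1](C)[N:6](C)[CH2:5][C:9]1(C#N)C#N`, N6-C5 forms and N8-C9 forms, and the ester-bearing nitrogen ends up on the dicyano carbon in `COC(=O)N1N(C)N(C)CC1(C#N)C#N`. On path 2, `COC(=O)[N-:8]/[N+:1](C)=[N:6]/C.N#C[C:9](C#N)=[CH2:5]>>COC(=O)[N:8]1[N:1](C)[N:6](C)[C:9](C#N)(C#N)[CH2:5]1`, N6-C9 forms and N8-C5 forms, and the ester-bearing nitrogen ends up on the methylene carbon in `COC(=O)[N:8]1[CH2:5][C:9](C#N)(C#N)[N:6](C)[N:1]1C`. On either path N6-N1 drops to a single bond, and so does the carbon-carbon double bond. Each product is a five-membered ring of three nitrogens and two carbons.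

What would the structures alone suggest? The forecaster reasoned that the ester group would pull the negative charge into the carbonyl and, probably wrongly, that this would make N8 the poorer donor. It reasoned that the donor orbital would be concentrated on N6, which is probably mistaken too, as that orbital is likely larger on N8. The forecaster thought that the two cyano groups would make C5 the electrophilic site and that C9 would best tolerate negative charge. The forecaster expected that path 1 would join N6, which it took for the nucleophilic end, to the electrophilic C5, with N8 then closing onto C9. On the same premise, the forecaster argued that path 2 would reverse this match and send the deactivated N8 toward C5. The forecaster expected that path 1 would have the lower barrier and that the electronic mismatch would set the size of the gap.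

What follows is electronic energy at ωB97M-V/def2-TZVP on geometries from B3LYP-D3(BJ)/def2-SVP in the gas phase wherever nothing else is named, with each barrier counted from the separated molecules. The blind forecast that path 1 would have the lower barrier does not hold: the barrier in electronic energy above the separated molecules at ωB97M-V/def2-TZVP//B3LYP-D3(BJ)/def2-SVP in the gas phase on path 1, 2.5 kcal/mol, is higher than that on path 2, -6.0 kcal/mol. On the size of the margin between the paths, the blind forecast of 4.0 kcal/mol for the gap by which path 1 would lie below the other, both barriers taken in electronic energy above the separated molecules at ωB97M-V/def2-TZVP//B3LYP-D3(BJ)/def2-SVP in the gas phase, came out 12.5 kcal/mol too large.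

How far have the bonds come at each transition state? The bond orders are of Wiberg's kind, in the IAO basis, at B3LYP-D3(BJ)/def2-SVP. Take path 1. N6-C5 stands at 51% of its change in bond order at the transition state of path 1, and N8-C9 stands at 14% of its change in bond order. At the transition state of path 1, N8-C9 is less advanced than N6-C5. On average the two forming bonds stand at 33% of their change in bond order at the transition state of path 1, and this structure has a synchronicity of 0.44 at the transition state of path 1.

Path 2 pairs the atoms the other way. N6-C9 stands at 10% of its change in bond order at the transition state of path 2, and N8-C5 stands at 42% of its change in bond order. N8-C5 is further along than N6-C9 at the transition state of path 2. On average the two forming bonds stand at 26% of their change in bond order at the transition state of path 2, and this structure has a synchronicity of 0.40 at the transition state of path 2.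

Now the two barriers side by side. Path 2 is favoured over path 1, of the paths computed: the barrier in electronic energy above the separated molecules at ωB97M-V/def2-TZVP//B3LYP-D3(BJ)/def2-SVP in the gas phase of path 2 lies 8.5 kcal/mol below that of path 1.

What sets the two transition states apart? For the overall progress of the forming bonds, the mean share of their change in bond order that the two forming bonds have made at the transition state of path 2, 26%, is smaller than that at the transition state of path 1, 33%. For the balance between the two forming bonds, the synchronicity at the transition state of path 1, 0.44, and that at the transition state of path 2, 0.40, are about the same. On the position along the path, the transition state is early in both paths.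

The two rings at the end of the paths come next. The reaction energy in electronic energy between the separate, relaxed molecules of the two sides at ωB97M-V/def2-TZVP//B3LYP-D3(BJ)/def2-SVP in the gas phase on path 1, -41.2 kcal/mol, and that on path 2, -41.8 kcal/mol, are about the same.

The barrier in electronic energy above the separated molecules at B3LYP-D3(BJ)/def2-SVP in the gas phase on path 2, -12.2 kcal/mol, is lower than that on path 1, -5.0 kcal/mol.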